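How high is the barrier for this ring to come apart, and how far does that number differ from one level of theory to another?

Let's start with the reactant, `COCC(C)(C)[c:3]1[n:7][s:9][c:6](=O)[o:5]1`, before any energy comes in. The ring has five atoms: C3, N7, S9, C6 and O5. C3 carries the one substituent, a quaternary carbon with two methyl groups and a methoxymethyl group on it. C3 is bonded to N7 and to O5 in the ring. C6 lies between O5 and S9 and carries the carbonyl oxygen, and N7 and S9 are bonded to each other.

Now write out the whole step: `COCC(C)(C)[c:3]1[n:7][s:9][c:6](=O)[o:5]1>>COCC(C)(C)[C:3]#[N+:7][S-:9].O=[C:6]=[O:5]`.

As drawn, from left to right, this step is a loss of carbon dioxide from a 1,3,4-oxathiazol-2-one to a nitrile sulfide.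

Reading the two sides against each other, you can see that two ring bonds break, C3-O5 and S9-C6. C6-O5 rises to a double bond in the departing carbon dioxide. In the other product, C3 and N7 are drawn with a triple bond between them, and the sulfur ends up as the terminal atom with the negative charge, next to the positive nitrogen.

The saddle point and the minima on both sides were optimised at B3LYP-D3(BJ)/def2-SVP, and each other level here is a single point on those geometries. That leaves three open questions. How high is the saddle point at the geometry's own level? What does each single point give for it? And what lies between the two sides?

What follows is electronic energy at B3LYP-D3(BJ)/def2-SVP in the gas phase wherever nothing else is named, with each barrier counted from the reactant at its lowest located minimum.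

The starting calculation gives a barrier of 32.6 kcal/mol in electronic energy above the reactant at its lowest located minimum at B3LYP-D3(BJ)/def2-SVP in the gas phase. Between reactant and products it finds a reaction energy of 16.6 kcal/mol in electronic energy between the separate, relaxed molecules of the two sides at B3LYP-D3(BJ)/def2-SVP in the gas phase.

Take the single points one at a time, beginning with the Minnesota level. It gives a barrier of 38.1 kcal/mol in electronic energy above the reactant at its lowest located minimum at M06-2X/def2-TZVP//B3LYP-D3(BJ)/def2-SVP in the gas phase. Set that against the starting value: from B3LYP-D3(BJ)/def2-SVP to M06-2X/def2-TZVP//B3LYP-D3(BJ)/def2-SVP the barrier, counted from the reactant at its lowest located minimum, rises by 5.5 kcal/mol; both barriers are in electronic energy in the gas phase. For the two sides, this single point yields a reaction energy of 18.2 kcal/mol in electronic energy between the separate, relaxed molecules of the two sides at M06-2X/def2-TZVP//B3LYP-D3(BJ)/def2-SVP in the gas phase.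

Two levels remain, and their names share a stem. The first of them comes out with a barrier of 38.8 kcal/mol in electronic energy above the reactant at its lowest located minimum at ωB97X-D/def2-TZVP//B3LYP-D3(BJ)/def2-SVP in the gas phase. Again, against the starting value, from B3LYP-D3(BJ)/def2-SVP to ωB97X-D/def2-TZVP//B3LYP-D3(BJ)/def2-SVP the barrier, counted from the reactant at its lowest located minimum, rises by 6.2 kcal/mol; both barriers are in electronic energy in the gas phase. Its figure for the two sides is a reaction energy of 17.8 kcal/mol in electronic energy between the separate, relaxed molecules of the two sides at ωB97X-D/def2-TZVP//B3LYP-D3(BJ)/def2-SVP in the gas phase.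

The last single point brings a barrier of 39.2 kcal/mol in electronic energy above the reactant at its lowest located minimum at ωB97M-V/def2-TZVP//B3LYP-D3(BJ)/def2-SVP in the gas phase. Here too we compare: from B3LYP-D3(BJ)/def2-SVP to ωB97M-V/def2-TZVP//B3LYP-D3(BJ)/def2-SVP the barrier, counted from the reactant at its lowest located minimum, rises by 6.6 kcal/mol; both barriers are in electronic energy in the gas phase. For the two sides, the same single point gives a reaction energy of 22.7 kcal/mol in electronic energy between the separate, relaxed molecules of the two sides at ωB97M-V/def2-TZVP//B3LYP-D3(BJ)/def2-SVP in the gas phase.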